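Put yourself in front of the bare structures, with nothing computed yet: `C[N+:1](C)([C@@H:8](c1ccccc1Cl)[CH:4]=[CH2:5])[O-:6]>>C[N:1](C)[O:6][CH2:5]/[CH:4]=[CH:8]\c1ccccc1Cl`. The forecaster's first thought was that O6 would reach for the end carbon C5 while C8 would depart from N1 in the same motion. The step drawn here, read from left to right, is a [2,3]-Meisenheimer rearrangement of an allylic amine oxide.

Read the drawing with me. N1 has a positive formal charge and carries two methyl groups, O6 with its negative formal charge, and C8. C8 bears a benzene ring with a chlorine beside the point of attachment, and it also bears C4, which is double-bonded to the end carbon C5. Going to the right, C5-O6 forms, C8-N1 breaks, C4-C8 rises to a double bond and C5-C4 drops to a single bond.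

What did the forecaster make of that? It reasoned that a charge-separated reactant passing to a neutral product should run strongly downhill. The forecaster concluded that such a step should have an early transition state, with C8-N1 only partly stretched and C5-O6 still long. And the climb? The forecaster reasoned that a benzylic and allylic C8 should ease it, since the partial positive and radical character building there would spread into the ring. The forecaster guessed a figure for the barrier and one for each of the two bonds, and it expected the breaking bond to be the longer of the two at the transition state.

Now to the calculation. What follows is electronic energy at ωB97X-D/def2-TZVP on geometries from B3LYP-D3(BJ)/def2-SVP in the gas phase wherever nothing else is named, with each barrier counted from the minimum at the reactant end of the path.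

How high is the climb, then? The calculation arrives at a barrier in electronic energy above the minimum at the reactant end of the path at ωB97X-D/def2-TZVP//B3LYP-D3(BJ)/def2-SVP in the gas phase that comes to 15.2 kcal/mol. The blind forecast of 22.0 kcal/mol for the barrier in electronic energy above the minimum at the reactant end of the path at ωB97X-D/def2-TZVP//B3LYP-D3(BJ)/def2-SVP in the gas phase lies 6.8 kcal/mol over the calculated value. For the step as a whole, there is a reaction energy in electronic energy between the minima at the two ends of the path at ωB97X-D/def2-TZVP//B3LYP-D3(BJ)/def2-SVP in the gas phase that comes to -15.8 kcal/mol.

What of the geometry? The breaking bond starts the path with C8-N1 at 1.55 Å at the reactant end of the path. The optimised saddle point has C8-N1 at 2.01 Å at the transition state. The forecast of 2.15 Å for C8-N1 is 0.14 Å longer than the calculated value and counts as a hit.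

Turn to the new bond. The path ends with C5-O6 at 1.43 Å at the product end of the path. Back at the saddle point, the structure has C5-O6 at 2.63 Å at the transition state. On this distance, the forecast of 2.05 Å for C5-O6 is 0.58 Å shorter than the calculated value. The guess that the breaking bond would be the longer of the two does not hold: C5-O6 is longer than C8-N1 at the transition state.

How far has each bond come? By bond order is meant the Wiberg bond order in the IAO basis, by charge the IAO charge, at B3LYP-D3(BJ)/def2-SVP. The saddle point carries a bond order of 0.10 for C5-O6 at the transition state and a bond order of 0.48 for C8-N1. The other two bonds on the list show a bond order of 1.15 for C4-C8 and a bond order of 1.83 for C5-C4. C5-O6 has covered 8% of the way to its product bond order, and C8-N1 has covered 45% of the way to its product bond order. At the transition state, C5-O6 is less advanced than C8-N1. On average the two forming and breaking bonds stand at 27% of their change in bond order at the transition state, and the step has a synchronicity of 0.32 at the transition state.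

As for where the saddle point lies along the path, the blind forecast that the transition state would be early holds: the saddle point is early.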